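I start with what is drawn. The reactant is `O=CC1C[CH2:9][CH2:3][NH:6]1`. It is a saturated five-membered ring with one nitrogen in it. N6 carries one hydrogen. On one side of N6 sits C3, a methylene carbon, and H3 is one of its hydrogens. C9 is the ring methylene next to C3. On the other side of N6 sits the ring carbon that bears the aldehyde group. That carbon is not among the named atoms.

Now the product, `[H]/[C-:3]=[NH+:6]/C(C=O)C[CH3:9]`. The ring is open. C3-C9 breaks. C3-H3 breaks. C9-H3 forms, so C9 ends as a methyl group at the end of an ethyl chain. C3 keeps one hydrogen and its link to N6, and it is drawn with a negative formal charge next to a positive nitrogen. H3 moves from one carbon to its neighbour, so C3, C9 and H3 make a three-membered ring at the transition state. The bond to N6 lies outside that ring.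

What would one expect from the structures alone? The forecaster reasoned that H3 could not cross until the two carbons had moved apart enough for it to bridge them. It therefore expected C3-C9 to change before C9-H3. The forecaster pictured two stages through one transition state, a long stretch and then a quick hydrogen jump. The forecaster judged the product to be a costly divalent carbon species, helped only by the nitrogen lone pair. The transition state should then look like that product and lie late. The barrier was expected to be very large, since an ordinary carbon-carbon bond would have to be given up.

Now I walk the path. I fix my conventions before any number: the level is B3LYP-D3(BJ)/def2-SVP in the gas phase and the energies are given in electronic energy, unless something else is named; a barrier is counted from the minimum at the reactant end of the path. One more convention: charges are IAO charges and bond orders are Wiberg bond orders in the IAO basis.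

I look at the carbon-carbon distance and at where H3 stands. In the calculation, at 26% of the stretch of the path in which the bonds change the electronic energy at B3LYP-D3(BJ)/def2-SVP in the gas phase is 53.7 kcal/mol above the minimum at the reactant end of the path, with C9-H3 at 2.25 Å (bond order 0.00), C3-H3 at 1.09 Å (0.94), C3-C9 at 2.37 Å (0.68).

Where is the top? The saddle point stands for a barrier of 71.1 kcal/mol in electronic energy above the minimum at the reactant end of the path at B3LYP-D3(BJ)/def2-SVP in the gas phase. A single-point energy on the same geometry yields a barrier of 79.4 kcal/mol in electronic energy above the minimum at the reactant end of the path at ωB97M-V/def2-TZVP//B3LYP-D3(BJ)/def2-SVP in the gas phase. On the height, the blind forecast of 78.0 kcal/mol for the barrier in electronic energy above the minimum at the reactant end of the path at B3LYP-D3(BJ)/def2-SVP in the gas phase came out 6.9 kcal/mol too high.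

Next I ask where the top sits among the bond changes. The transition state lies at 50% of the stretch of the path in which the bonds change. The blind forecast that the transition state would be late does not hold: judged by how far the bond changes have come, the transition state is early.

How do the three bonds share the stretch? For the ring bond, C3-C9 reaches half of its change at 46% of the stretch of the path in which the bonds change. For the new bond to hydrogen, C9-H3 reaches half of its change at 56% of that stretch. As to the sequence, the blind forecast that C3-C9 would change before C9-H3 along the path has the numbers leaning in its favour: they put C3-C9 ahead, though not by enough on every measure for a firm call. Regarding the shape of the path, the forecast that the path would run in two stages does not hold: the path has a single stage.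

I go on to the product end. There I check whether H3 has settled on C9 and how far apart the two carbons are. The calculation finds that at 100% of the stretch of the path in which the bonds change the electronic energy at B3LYP-D3(BJ)/def2-SVP in the gas phase is 51.8 kcal/mol above the minimum at the reactant end of the path, with C9-H3 at 1.10 Å (bond order 0.90), C3-H3 at 2.07 Å (0.06), C3-C9 at 2.92 Å (0.04).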